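`C=[N:6][C:5](C)(O)[C:4](C)(N)[OH:3]`

The bonds that have to be made and broken lie among the labelled atoms C4, C5, O3 and N6 of `C=[N:6][C:5](C)(O)[C:4](C)(N)[OH:3]>>C=[N:6][C:4](C)(N)[C:5](C)(O)[OH:3]`. Sorted by what happens to the bonds, this step stands with steps that start from one molecule, from two public data sets, recomputed alike, in which likewise a carbon-nitrogen bond forms, a carbon-oxygen bond forms, a carbon-nitrogen bond breaks and a carbon-oxygen bond breaks. For the class it counts which bonds change and which of them share an atom, nothing else in the molecule; no member has more than 10 non-hydrogen atoms.

C4-N6 and C5-O3 are the bonds to make; C4-O3 and C5-N6 are the bonds to break. The reactant is a single open-chain molecule with no ring and no formal charge, and its two central carbons, C4 and C5, are bonded to each other. C5 carries a methyl group, a hydroxyl group and N6. N6 is an imine nitrogen with no hydrogen: it has a double bond to a terminal methylene carbon and a single bond to C5. C4 carries a methyl group, an amino group and O3, the oxygen of a second hydroxyl group. At the saddle point the reacting atoms C4, N6, C5 and O3 form a ring of four atoms, whose sides are C4-N6, C5-N6, C5-O3 and C4-O3. In the product, the new bonds put the imine nitrogen N6 on C4, which now bears it beside the methyl and amino groups, and O3 on C5, which now bears two hydroxyl groups and its methyl group.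

On geometries from B3LYP-D3(BJ)/def2-SVP throughout: electronic energies in the gas phase, with barriers from the minimum at the reactant end of the path. From M06-2X/def2-TZVP to ωB97M-V/def2-TZVP this step's barrier goes from 92.0 kcal/mol to 89.0 kcal/mol: by -3.0 kcal/mol. That move has a median of -2.1 kcal/mol in its class (107 steps computed alike) and runs from -3.6 kcal/mol to -0.8 kcal/mol in eight of ten: this step lies inside that span. For a next step of this class computed alike, add the class's median to its barrier at M06-2X/def2-TZVP and allow 1.5 kcal/mol either way for the barrier at ωB97M-V/def2-TZVP: the sum lay that near in eight of ten or more of the steps counted. With nothing added this step's barriers at M06-2X/def2-TZVP and at ωB97M-V/def2-TZVP lie 3.0 kcal/mol apart; adding the median gives 89.9 kcal/mol and leaves 0.9 kcal/mol: within the allowance. The 107 steps counted include this step.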